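`[H]/[N:5]=[C:1](\N)[CH:3](N)[C:9](=O)O`

Four atoms make up the ring in which everything happens at the saddle point: C9, N5, C1 and C3. To see how that ring comes about, start with the reactant, `[H]/[N:5]=[C:1](\N)[CH:3](N)[C:9](=O)O`. C1 is the amidine carbon, double-bonded to the imine nitrogen N5 and carrying an amino group. Next to it stands C3, which holds a hydrogen, an amino group and the carboxyl carbon C9. In the product, `N/[C:1]([NH:5][C:9](=O)O)=[CH:3]/N`, the carboxyl group has changed places. It now hangs on N5, and the carbon chain has a double bond.

Read bond by bond, the step is a shift of the carboxyl group from carbon to nitrogen. C3-C9 breaks. C9-N5 forms. C3-C1 rises to a double bond. C1-N5 drops to a single bond. N5 keeps its hydrogen throughout, and the two amino groups stay where they were. The whole change reads `[H]/[N:5]=[C:1](\N)[CH:3](N)[C:9](=O)O>>N/[C:1]([NH:5][C:9](=O)O)=[CH:3]/N`.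

The saddle point and the minima on both sides of it were optimised at B3LYP-D3(BJ)/def2-SVP in the gas phase. Every other level named below is a single point on those same geometries. A chemist who finds one barrier quoted for such a step has practical questions. How high is the climb for moving a carboxyl group through this ring? How far does the number differ when a second level is applied to the same structures? What is the share of the dispersion term? And what does the step cost or return between its two ends?

A word on bookkeeping comes before any energy: barriers are counted from the minimum at the reactant end of the path; unless something else is named they are given in electronic energy, in the gas phase, at B3LYP-D3(BJ)/def2-SVP.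

The shifts come before the barriers themselves. As for the dispersion correction, at B3LYP-D3(BJ)/def2-SVP, in electronic energy, the D3(BJ) dispersion term moves the barrier, counted from the minimum at the reactant end of the path, by 0.3 kcal/mol, which counts as about the same. For the step to the other named level, the calculation finds that going from B3LYP-D3(BJ)/def2-SVP to ωB97M-V/def2-TZVP//B3LYP-D3(BJ)/def2-SVP, in electronic energy in the gas phase, raises the barrier, counted from the minimum at the reactant end of the path, by 1.6 kcal/mol.

Now the barriers, level by level: on the geometries optimised at B3LYP-D3(BJ)/def2-SVP, the saddle point's and those of the minima on both sides, the barrier in electronic energy above the minimum at the reactant end of the path in the gas phase comes to 64.7 kcal/mol at B3LYP-D3(BJ)/def2-SVP, 64.4 kcal/mol at B3LYP/def2-SVP, 65.8 kcal/mol at M06-2X/def2-TZVP and 66.3 kcal/mol at ωB97M-V/def2-TZVP.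

The reaction energies belong in a paragraph of their own, in the same order of levels. At the geometry's own level the step shows a 20.7 kcal/mol reaction energy in electronic energy between the minima at the two ends of the path at B3LYP-D3(BJ)/def2-SVP in the gas phase. With the dispersion term left out, the result is a 20.6 kcal/mol reaction energy in electronic energy between the minima at the two ends of the path at B3LYP/def2-SVP//B3LYP-D3(BJ)/def2-SVP in the gas phase. The third level yields a 19.2 kcal/mol reaction energy in electronic energy between the minima at the two ends of the path at M06-2X/def2-TZVP//B3LYP-D3(BJ)/def2-SVP in the gas phase. The fourth comes to a 20.8 kcal/mol reaction energy in electronic energy between the minima at the two ends of the path at ωB97M-V/def2-TZVP//B3LYP-D3(BJ)/def2-SVP in the gas phase.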